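Let us put two starting molecules on the board and read them slowly. `C[C@H]1[NH:2][C@H:4]1[C@H]1CO1` starts the first reaction, and `N[C:6](N)=[C:10](/[C:7](N)=N\O)[NH2:9]` starts the second reaction.

We take the first reaction's molecule to begin with. It holds two rings joined by a single carbon-carbon bond. One ring has three members, two carbons and a nitrogen; the other also has three members, two carbons and an oxygen. In the nitrogen ring, one carbon bears a methyl group and a hydrogen, the nitrogen N2 bears one hydrogen, and the other carbon, C4, bears H4 and the oxygen ring. C4 and N2 are direct neighbours, already bonded to each other inside the ring. What happens is the move of one hydrogen across that ring bond. C4-H4 breaks and N2-H4 forms, and every other bond stays where it is drawn. `C[C@H]1[NH2+:2][C-:4]1[C@H]1CO1` is what we end with. N2 now carries two hydrogens and a formal positive charge, C4 has no hydrogen left and carries a formal negative charge, and the two charged atoms are bonded neighbours in the same ring. Both rings are still closed, and the methyl group and the oxygen ring are drawn just where they were. Counting bonds to hydrogen in the starting molecule, we find three on the methyl group, one on the carbon that bears it, one on N2, the one from C4 to H4, and three on the carbons of the oxygen ring: nine.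

Now the second reaction's molecule. It is an open chain with no ring at all. C6 and C10 are joined by a double bond. C6 bears two amino groups. C10 bears the amino group N9 and the carbon C7. C7 in turn bears an amino group of its own and is doubly bonded to a nitrogen that carries a hydroxyl group. All three carbons are bonded to nitrogen, and none of them bears a hydrogen. What moves here is a carbon group, not a hydrogen. C7-C10 breaks and C7-C6 forms. C7, with its amino group and its hydroxyl-bearing nitrogen, shifts from one end of the old double bond to the other. C10-C6 drops to a single bond, and C10-N9 rises to a double bond. On the way, three of the four named atoms form a ring at the saddle point, and a bond that changes lies outside it. `N[C:6](N)([C-:10]=[NH2+:9])/[C:7](N)=N\O` is the result. C6 now has four single bonds, to two amino groups, to C7 and to C10. C10 is left with two neighbours, C6 and N9, and a formal negative charge; N9 keeps both hydrogens and takes the formal positive charge. The bonds to hydrogen here are two on each of the four amino groups and one on the hydroxyl group, nine again, and each of them is drawn unchanged in the product.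

Side by side, both products are drawn with a negative carbon bonded to a positive nitrogen that carries two hydrogens. Both shifts run between two atoms that are already bonded to each other. In both, one bond forms and one breaks. They part in much else: rings against an open chain, an oxygen ring against a hydroxyl-bearing nitrogen, one nitrogen against five, and a migrating hydrogen against a migrating carbon group. Sorting the two by what goes in, what moves and what comes out, one or more of the bonds that form or break in the first reaction end at a hydrogen atom, in the second reaction none does; both start from one molecule and end as one.

Each barrier is counted from the minimum at the reactant end of the path; all stand at ωB97M-V/def2-TZVP on geometries from B3LYP-D3(BJ)/def2-SVP in the gas phase. Zero-point and thermal terms come from a frequency calculation at B3LYP-D3(BJ)/def2-SVP, at 298.15 K. The first reaction's barrier in kcal/mol: electronic energy 64.9; with zero-point energy 61.3; enthalpy 61.4; free energy (harmonic, 1 atm) 61.4; free energy (low modes after Grimme, 1 M) 61.4. The barrier of the second reaction, kind by kind, in kcal/mol: 62.9 (electronic energy), 61.1 (with zero-point energy), 60.9 (enthalpy), 61.7 (free energy, harmonic, 1 atm), 61.5 (free energy, low modes after Grimme, 1 M). Moving the standard state from 1 atm to 1 M leaves both free-energy barriers as they are: in each reaction one species goes in and one saddle point comes out. Apart from the standard state, the last step moves the first reaction's barrier by 0.0 and the second's by -0.2 kcal/mol: the low modes' treatment after Grimme.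

With the hydrogen shift set against the carbon shift, the first reaction's barrier is the higher by 2.0 kcal/mol in electronic energy; in free energy (low modes after Grimme, 1 M) no more than 1.0 kcal/mol lies between the two. Hydrogen on the move in one case, a carbon group in the other: adding zero-point energy moves the first reaction's barrier by -3.6 and the second reaction's by -1.8 kcal/mol: the first reaction's step is the lower by 1.8 kcal/mol. Going back to our count of bonds to hydrogen, above 2,500 cm-1 the first reaction has nine modes in the reactant and eight at the saddle point, the second nine and nine; in both the first count equals the number of bonds to hydrogen atoms. C4-H4 is the one bond to hydrogen that breaks, and the modes above 2,500 cm-1 move the first reaction's barrier by -4.5 and the second's by -0.6 kcal/mol: the first reaction's part is the lower by 3.9 kcal/mol; all other modes together move the first's by +0.9 and the second's by -1.2 kcal/mol. Across pairs sorted the way we sorted ours, the zero-point step is the lower where a hydrogen is among the atoms whose bonds form or break, as in 79 of 100 pairs of this kind. In the first reaction the bond to hydrogen that is being broken has lost its stiff stretch at the saddle point: that motion has become the way over the barrier; half a quantum of a stretch near 3,000 cm-1, some 4 kcal/mol, is no longer there to be paid. Each reaction also has relatives of its own, and among the 624 reactions from one molecule, where a hydrogen goes from carbon to nitrogen, the zero-point step has a median of -3.9 and its first and last tenth at -4.9 and -3.1 kcal/mol: the first reaction's, -3.6 kcal/mol, lies between these two tenths. For the carbon group that hops along the old double bond, the second reaction's zero-point step, -1.8 kcal/mol, lies between the first and the last tenth of the 665 reactions from one molecule with no hydrogen among the atoms whose bonds form or break, whose changing bonds close a ring of three: median -1.8, first and last tenth -2.6 and -1.0 kcal/mol.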